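Which bonds change between the two sides of the step `C[C:11]1=[CH:6][C@@H:4]2[C:3](=O)[O:5][C@H:10]1[CH:2]=[C:1]2c1ccc([N+](=O)[O-])cc1>>C[c:11]1[cH:6][cH:4][c:1](-c2ccc([N+](=O)[O-])cc2)[cH:2][cH:10]1.O=[C:3]=[O:5]`?

The step drawn here, read from left to right, is a retro-Diels-Alder loss of carbon dioxide from the bicyclic adduct of a 2-pyrone and an alkyne.

Bridgehead C4 carries C3, the carbonyl carbon of the lactone, and bridgehead C10 carries O5, the ring oxygen of that lactone. C1, next to C4, bears a para-nitrophenyl group, and C11, next to C10, bears a methyl group; C2 and C6 each bear one hydrogen. The reactant is a bicycle in which three bridges of two atoms each, C3-O5, C1-C2 and C6-C11, join C4 to C10. The product side holds two molecules: carbon dioxide and a biaryl of two benzene rings joined by a single bond, one ring with the nitro group and the other with the methyl group.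

Two bonds break: C4-C3 and C10-O5. No bond joins two atoms that were unbonded in the reactant. O5-C3 rises to a double bond, and C3 with O5 and the carbonyl oxygen makes up the carbon dioxide. The atoms C1, C2, C10, C11, C6 and C4 make up the new benzene ring, with the methyl group at C11 para to the nitrophenyl group at C1. C4-C6, C4-C1, C11-C10 and C10-C2, drawn as single bonds in the reactant, gain double-bond character in that ring. C6-C11 and C1-C2, drawn as double bonds in the reactant, are ring bonds of the same benzene ring on the product side.

For both reaction energies the reactant side's energy is taken off the product side's: a difference between the separate, relaxed molecules of the two sides; energies, geometries and harmonic frequencies alike come from B3LYP-D3(BJ)/def2-SVP, gas phase; throughout this class one molecule becomes two. The electronic reaction energy of this step, -45.6 kcal/mol, becomes -48.0 kcal/mol with zero-point energy: the correction amounts to -2.4 kcal/mol. Every vibration keeps some energy even at absolute zero, its zero-point energy; one molecule ends as two, so some vibrations have turned into free motion, and the product side holds less zero-point energy. For the 8,144 computed steps of whatever class in which one molecule becomes two, the largest with 24 non-hydrogen atoms, the corrections centre on a median of -3.8 kcal/mol, with four in five between -5.0 kcal/mol and -2.4 kcal/mol; a step of an unknown class can go by this: take 3.8 kcal/mol off its electronic reaction energy, give or take 1.4 kcal/mol. Among 367 counted steps of this class the median correction is -2.1 kcal/mol; -2.4 kcal/mol to -1.6 kcal/mol holds four in five; the step told here stands at the lower end of that range. Knowing the class sharpens the estimate: take 2.1 kcal/mol off the electronic reaction energy of a further step to reach the one with zero-point energy, margin 0.5 kcal/mol, that range's farthest reach from its median; neither margin says how accurate a reaction energy is at this level: each measures the spread of the correction. The coarser rule, worked on this step, gives -49.4 kcal/mol where the calculation has -48.0 kcal/mol: 1.4 kcal/mol apart, inside the coarser rule's margin of 1.4 kcal/mol. By the class's median, -45.6 kcal/mol less 2.1 kcal/mol, the estimate for this step is -47.7 kcal/mol: a gap of 0.3 kcal/mol to the computed -48.0 kcal/mol, inside the class's margin of 0.5 kcal/mol; of the two the class's rule lands nearer.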